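In `CO[C:5](=[O:7])[C:1](C)(C)[NH2:6]>>CO[C:5]1([NH2:6])[O:7][C:1]1(C)C`, C5-N6 forms, C1-O7 forms and C1-N6 breaks, while C5-O7 drops to a single bond. What is called its class here: steps of two public data sets, computed anew, whose bonds form, break and change in order between the same elements and in the same pattern as this one's. The reactant is the methyl ester of an alpha-amino acid, a neutral molecule with no formal charge on any atom. C5 is its ester carbonyl carbon and carries the doubly bonded O7, a methoxy group and C1. C1 is a quaternary carbon: it carries two methyl groups, the nitrogen N6 and C5, and it bears no hydrogen. N6 is the nitrogen of a primary amino group, with two hydrogens and one bond to carbon, the bond to C1. The nitrogen and the carbonyl oxygen therefore begin on neighbouring carbons, N6 on C1 and O7 on C5. In this step a single molecule rearranges, and no second reagent is drawn on either side of the arrow. The nitrogen moves from C1 to C5, and O7 stays attached to C5 while it takes up a bond to C1. No hydrogen changes its atom: both hydrogens remain on N6. The methoxy group remains on C5 and the two methyl groups remain on C1, and the bond joining the two carbons is drawn on both sides of the arrow. At the saddle point the reacting atoms C1, N6, C5 and O7 form a ring of four atoms. The product, also neutral, contains a new ring of three atoms, an oxirane built from C1, C5 and O7, and C5 now bears the amino group beside the methoxy group. Counted from the minimum at the reactant end of the path: electronic energies, gas phase, geometries from B3LYP-D3(BJ)/def2-SVP throughout. Between B3LYP/def2-SVP and B3LYP-D3(BJ)/def2-SVP this step's barrier moves by +0.2 kcal/mol: from 73.3 kcal/mol to 73.5 kcal/mol. Over 96 steps of the class, computed alike, that change has a median of -0.3 kcal/mol; its middle eight tenths run from -1.0 kcal/mol to +0.2 kcal/mol: this step lies at the upper edge of that span. The class's median move, -0.3 kcal/mol, is small: what counts on a next step of this class computed alike is the allowance: the barrier at B3LYP/def2-SVP with the median added came within 0.7 kcal/mol of the barrier at B3LYP-D3(BJ)/def2-SVP in eight of ten or more of these steps. For this step the sum is 73.0 kcal/mol and the barrier at B3LYP-D3(BJ)/def2-SVP 73.5 kcal/mol: 0.5 kcal/mol apart, within the allowance; with nothing added the two barriers lie 0.2 kcal/mol apart; this step is itself among the 96 steps counted.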